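`COC(=O)C[N:8]=[N+:6]=[N-:7].CO[C:1](C)=[CH2:2]>>COC(=O)C[N:8]1[N:6]=[N:7][CH2:2][C@@:1]1(C)OC`

`COC(=O)C[N:8]=[N+:6]=[N-:7].C[C:1](CO)=[CH2:2]>>COC(=O)C[N:8]1[N:6]=[N:7][CH2:2][C@:1]1(C)CO`

Taken from left to right as drawn, the one reaction is a 1,3-dipolar cycloaddition of an azide to an alkene and so is the other.

The left-hand side of the methoxy member and of the hydroxymethyl member holds one and the same azide: the chain N8, N6, N7, joined through N8 to the methylene of a methyl ester. Beside it stands an alkene between C1 and C2, with C2 a terminal methylene and C1 bearing a methyl group. The right-hand side of each reaction is a single molecule with a ring of five atoms: N8, N6, N7, C2 and C1. Two bonds form, N8-C1 and N7-C2, and the left-hand side has neither of them. N8-N6 drops to a single bond, and C1-C2 drops to a single bond; no pair of atoms bonded on the left-hand side is parted on the right. The one group that is changed is the substituent beside the methyl group on C1, an atom whose bonds change. In the methoxy member it is a methoxy group, its oxygen bonded directly to C1 on both sides. In the hydroxymethyl member it is a hydroxymethyl group, bonded to C1 through its carbon, and its hydroxyl oxygen stands one carbon away from C1 on both sides.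

One definition serves both members: right-hand side less left-hand side, taken between the separate, relaxed molecules of the two sides; neither the kind of energy nor the medium changes: each number is an electronic reaction energy in the gas phase; the structures of reactants and products were optimised once, at B3LYP-D3(BJ)/def2-SVP, and both levels use them; lower means further towards the negative; at 1.0 kcal/mol or less apart, two reaction energies are too close to call.

At B3LYP-D3(BJ)/def2-SVP the methoxy member shows a reaction energy of -29.2 kcal/mol, the hydroxymethyl member one of -36.5 kcal/mol; the hydroxymethyl member's reaction energy is the lower of the two, by 7.3 kcal/mol.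

For the reaction energy at ωB97M-V/def2-TZVP the calculation returns -32.2 kcal/mol for the methoxy member and -37.2 kcal/mol for the hydroxymethyl member: a difference of 5.0 kcal/mol, and the hydroxymethyl member lies lower.

The hydroxymethyl member's reaction energy less the methoxy member's equals the energy of an exchange on paper, in which the hydroxymethyl member's reaction runs forwards and the methoxy member's backwards.

Putting ωB97M-V/def2-TZVP in place of B3LYP-D3(BJ)/def2-SVP shifts the methoxy member's reaction energy by -3.0 kcal/mol and the hydroxymethyl member's by -0.7 kcal/mol: the difference goes from -7.3 kcal/mol to -5.0 kcal/mol, a change of 2.3 kcal/mol.

From 505 reactions of this class 490 pairs were formed and counted: a reaction energy shifts by 2.9 kcal/mol in the median, a difference by 0.4 kcal/mol (sizes only); eight in ten differences change by 0.9 kcal/mol at most; a lower member is named at B3LYP-D3(BJ)/def2-SVP in 350 pairs; at ωB97M-V/def2-TZVP that member stays lower in 297, gives way in 3, and the call is too close in 50; that count includes this pair.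

For one more pair from the class, take the difference at ωB97M-V/def2-TZVP to be its value at B3LYP-D3(BJ)/def2-SVP: within 0.9 kcal/mol of that value eight times out of ten; the lower member stays the lower in 297 of 350 pairs that can be ranked; one reaction energy alone shifts by 2.9 kcal/mol in the median, at least double the 0.4 kcal/mol of a difference; the counts compare one setting with the other and give no verdict on either level.

For this pair the rule is off by 2.3 kcal/mol, a miss outside the 0.9 kcal/mol that covers eight pairs in ten; the hydroxymethyl member stays the lower member, at B3LYP-D3(BJ)/def2-SVP and at ωB97M-V/def2-TZVP.

How often such an estimate holds was counted on some computed cases of the class; for further cases it may hold less often.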